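Three bonds have to change on the way across `C[Se@:4](=[O:6])[C:5](C)(C)[CH2:9]C(F)(F)F>>C[Se:4][OH:6].C[C:5](C)=[CH:9]C(F)(F)F`: H9-O6 forms, H9-C9 breaks and C5-Se4 breaks. What do you see when you read the left side? Se4 carries a methyl group and a doubly bonded O6. C5 carries two methyl groups and joins Se4 to C9. C9 carries the trifluoromethyl group and H9. Now follow the labels to the right side. H9 ends up on O6, Se4 has parted from C5, Se4-O6 drops to a single bond, and C9-C5 rises to a double bond. As drawn, from left to right, this step is a selenoxide syn elimination.

So what does this step cost you? A single answer hides several questions. Which kind of energy are you quoting? Does the number move when that kind changes? And what happens when other levels are applied to the same geometries? Start with the convention. The setting, unless another is named: electronic energy, ωB97M-V/def2-TZVP//B3LYP-D3(BJ)/def2-SVP, the gas phase, with a barrier measured from the reactant at its lowest located minimum. On that footing, the saddle point stands at a 23.2 kcal/mol barrier above the reactant at its lowest located minimum, in electronic energy at ωB97M-V/def2-TZVP//B3LYP-D3(BJ)/def2-SVP in the gas phase.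

Now walk through the kinds of energy. Bring in the vibrations at their lowest level, and you have a 19.6 kcal/mol barrier above the reactant at its lowest located minimum, in electronic energy with zero-point energy at ωB97M-V/def2-TZVP//B3LYP-D3(BJ)/def2-SVP in the gas phase. Enthalpy is the next kind, with a 19.5 kcal/mol barrier above the reactant at its lowest located minimum, in enthalpy at ωB97M-V/def2-TZVP//B3LYP-D3(BJ)/def2-SVP in the gas phase. Free energy comes next, and the calculation has a 19.7 kcal/mol barrier above the reactant at its lowest located minimum, in free energy (harmonic, 1 atm) at ωB97M-V/def2-TZVP//B3LYP-D3(BJ)/def2-SVP in the gas phase. What about the soft vibrations? The treatment of low modes after Grimme gives each vibration an entropy between that of a harmonic oscillator and that of a free rotor, closer to the rotor the softer the vibration, while zero-point energy and enthalpy stay harmonic. That treatment yields a 19.7 kcal/mol barrier above the reactant at its lowest located minimum, in free energy (low modes after Grimme, 1 atm) at ωB97M-V/def2-TZVP//B3LYP-D3(BJ)/def2-SVP in the gas phase. Return to harmonic modes and change the standard state, and you reach a 19.7 kcal/mol barrier above the reactant at its lowest located minimum, in free energy (harmonic, 1 M) at ωB97M-V/def2-TZVP//B3LYP-D3(BJ)/def2-SVP in the gas phase. Keep that standard state and restore the Grimme treatment, and you find a 19.7 kcal/mol barrier above the reactant at its lowest located minimum, in free energy (low modes after Grimme, 1 M) at ωB97M-V/def2-TZVP//B3LYP-D3(BJ)/def2-SVP in the gas phase.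

Next, hold the geometries still and change the method. What does each level give? The barrier in electronic energy above the reactant at its lowest located minimum in the gas phase, always with the saddle point and the minima on both sides as optimised at B3LYP-D3(BJ)/def2-SVP, comes to 15.8 kcal/mol at B3LYP-D3(BJ)/def2-SVP, 17.8 kcal/mol at B3LYP/6-31G(d), 18.2 kcal/mol at B3LYP-D3(BJ)/def2-TZVP, 19.7 kcal/mol at PBE0-D3(BJ)/def2-TZVP and 23.2 kcal/mol at ωB97M-V/def2-TZVP. How does each compare with the level that produced the geometries? With B3LYP-D3(BJ)/def2-SVP as the reference, B3LYP/6-31G(d)//B3LYP-D3(BJ)/def2-SVP gives a barrier, counted from the reactant at its lowest located minimum, that is 2.0 kcal/mol higher, in electronic energy in the gas phase. Take the next comparison: with B3LYP-D3(BJ)/def2-SVP as the reference, B3LYP-D3(BJ)/def2-TZVP//B3LYP-D3(BJ)/def2-SVP gives a barrier, counted from the reactant at its lowest located minimum, that is 2.4 kcal/mol higher, in electronic energy in the gas phase. One further comparison remains: with B3LYP-D3(BJ)/def2-SVP as the reference, PBE0-D3(BJ)/def2-TZVP//B3LYP-D3(BJ)/def2-SVP gives a barrier, counted from the reactant at its lowest located minimum, that is 3.9 kcal/mol higher, in electronic energy in the gas phase.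

Where does the step lead? The right side holds `C[Se]O` and `CC(C)=CC(F)(F)F`. The step has a reaction energy of -5.5 kcal/mol between the minima at the two ends of the path, in electronic energy at B3LYP-D3(BJ)/def2-SVP in the gas phase. The step has a reaction energy of -3.9 kcal/mol between the minima at the two ends of the path, in electronic energy at ωB97M-V/def2-TZVP//B3LYP-D3(BJ)/def2-SVP in the gas phase.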